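What a forecaster could see before any calculation was the drawn step `O=[c:5]1[o:6][n:1][c:9](-[c:4]2ccc(-c3ccco3)o2)[o:8]1>>O=[C:5]=[O:6].c1coc(-c2cc[c:4]([N:1]=[C:9]=[O:8])o2)c1`, together with the bonds that change, the level and the medium; no number of the calculation was in view. The step drawn here, read from left to right, is a loss of carbon dioxide from a dioxazolone to an isocyanate (the Lossen type). The reactant holds a five-membered ring of C5, O6, N1, C9 and O8, with a carbonyl oxygen on C5. The furan carbon C4 is attached to C9, and that furan carries a second furan ring. As drawn, C4-N1 forms, while C4-C9, N1-O6 and C5-O8 break. C5 departs with O6 and its carbonyl oxygen as carbon dioxide, and C9 keeps O8 and N1 in the isocyanate. O6-C5 rises to a double bond, and so does C9-O8.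

The forecaster argued that three bonds breaking against one forming would raise the barrier. It reasoned that the stable products would be only partly felt at the transition state. The forecaster argued that a furyl group bearing a second furan should migrate readily and should lower the barrier relative to a simple alkyl migration. It reasoned that donation from the ring oxygen and the extended conjugation would stabilise a bridging structure. The forecaster inferred a single figure for the electronic barrier from these arguments. The forecaster pictured the furyl group bridging C9 and N1 at the transition state. It expected C4-C9 to be stretched but not gone, and it expected C4-N1 to be partly formed. The forecaster guessed a length for each of these two bonds. It thought the N1-O6 bond would be largely broken, and it thought the carbon dioxide fragment would be partly detached. The forecaster concluded that the transition state would be central because the leaving-group bonds would be advanced and the migration only partway.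

Now the calculation. Here the level is ωB97M-V/def2-TZVP//B3LYP-D3(BJ)/def2-SVP in the gas phase, energies are told in electronic energy and a barrier is measured from the reactant at its lowest located minimum, save where something else is named. The climb from the ring to the saddle point comes out as a barrier of 43.4 kcal/mol at ωB97M-V/def2-TZVP//B3LYP-D3(BJ)/def2-SVP in the gas phase, in electronic energy, above the reactant at its lowest located minimum. The blind forecast of 29.0 kcal/mol for the barrier in electronic energy above the reactant at its lowest located minimum at ωB97M-V/def2-TZVP//B3LYP-D3(BJ)/def2-SVP in the gas phase lies 14.4 kcal/mol under the calculated value. For the step as a whole the calculation has a reaction energy of -39.8 kcal/mol at ωB97M-V/def2-TZVP//B3LYP-D3(BJ)/def2-SVP in the gas phase, in electronic energy, between the separate, relaxed molecules of the two sides.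

The saddle point itself carries a single imaginary frequency of 457i cm-1. Of the stretching of the four forming and breaking bonds in the imaginary mode, N1-O6 makes up 43%, and of the stretching of the four forming and breaking bonds in the imaginary mode, C5-O8 makes up 35%. Turning to the geometry, the new bond at C4 appears with a C4-N1 distance of 1.36 Å at the product end of the path against a C4-N1 distance of 2.07 Å at the transition state. The forecast of 2.10 Å for C4-N1 is 0.03 Å longer than the calculated value and counts as a hit. The bond that C4 gives up appears with a C4-C9 distance of 1.44 Å at the reactant end of the path against a C4-C9 distance of 1.49 Å at the transition state. The forecast of 1.75 Å for C4-C9 is 0.26 Å longer than the calculated value. Two ring bonds are still to be read: the path starts from an N1-O6 distance of 1.41 Å at the reactant end of the path and a C5-O8 distance of 1.38 Å. The saddle point has an N1-O6 distance of 1.96 Å at the transition state and a C5-O8 distance of 1.94 Å.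

How far has each bond come? The charges are IAO charges and the bond orders are of Wiberg's kind, in the IAO basis, at B3LYP-D3(BJ)/def2-SVP. The two oxygen atoms of the breaking ring bonds are the first place to look: O6 carries a charge of -0.21 e on O6 at the reactant end of the path, then a charge of -0.33 e on O6 at the transition state. O8 carries a charge of -0.29 e on O8 at the reactant end of the path, then a charge of -0.44 e on O8 at the transition state. The two carbon-oxygen bonds that end up double show a C9-O8 bond order of 1.42 and an O6-C5 bond order of 1.61. In the ring, the bond order of N1-O6 at the transition state, 0.34, and that of C5-O8, 0.31, are about the same. N1-O6 has covered 66% of the way to its product bond order at the transition state, and C5-O8 has covered 68% of the way to its product bond order. At the migrating carbon, C4-N1 has covered 19% of the way to its product bond order, and C4-C9 has covered 18% of the way to its product bond order. Over all four bonds, the four forming and breaking bonds have made 43% of their change in bond order on average. The blind forecast that the transition state would be central holds: this is a central transition state.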